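Look at the reactant first, `CC(=O)O/[CH:8]=[CH:7]/[O:4][CH2:9]/[CH:3]=[CH:5]/C`, and ask what sits on the reacting atoms. C8 carries the oxygen of an acetate ester and is doubly bonded to C7. C7 is tied through the ether oxygen O4 to the methylene C9. C9 is joined to C3, and C3 is doubly bonded to C5, which carries a methyl group. What has to happen to reach `CC(=O)O[C@@H:8]([C@@H:5](C)[CH:3]=[CH2:9])[CH:7]=[O:4]`? C8-C5 forms and O4-C9 breaks. C7-O4 rises to a double bond, the carbonyl of an aldehyde, and C9-C3 rises to a double bond as well. C8-C7 drops to a single bond, and C3-C5 drops to a single bond. At the transition state the reacting atoms form a ring of six atoms, in the boat shape.

What would you say without a computer? The forecaster reasoned that trading an ether bond and an alkene for a carbon-carbon single bond and a strong carbonyl should release energy. It expected two things to take something back: the neighbouring substituents on C5 and C8 in the product, and the lost conjugation of the ester oxygen with the enol ether. For the barrier, the forecaster reasoned from a plain rearrangement of this type through a chair. The ester oxygen on C8 should help a little, and the methyl on C5 should cost a little. The forecaster thought that the boat eclipses the two fragments and brings methyl and acetoxy closer, so it expected the boat to lie above the chair.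

Now you need a convention: unless something else is named, an energy here is an electronic energy at ωB97M-V/def2-TZVP on geometries from B3LYP-D3(BJ)/def2-SVP in the gas phase, and a barrier is counted from the reactant at its lowest located minimum. For this saddle point the calculation finds a 33.3 kcal/mol barrier in electronic energy above the reactant at its lowest located minimum at ωB97M-V/def2-TZVP//B3LYP-D3(BJ)/def2-SVP in the gas phase. On the height of the climb, the blind forecast of 30.0 kcal/mol for the barrier in electronic energy above the reactant at its lowest located minimum at ωB97M-V/def2-TZVP//B3LYP-D3(BJ)/def2-SVP in the gas phase came out 3.3 kcal/mol too low. And the energy of the step as a whole? The blind forecast of -17.0 kcal/mol for the reaction energy in electronic energy between the separate, relaxed molecules of the two sides at ωB97M-V/def2-TZVP//B3LYP-D3(BJ)/def2-SVP in the gas phase came out 1.8 kcal/mol too high, which counts as a hit.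

Is that the only correct barrier for this saddle point? Walk through the kinds of energy with me. Add the vibrations at their lowest level: going from electronic energy to electronic energy with zero-point energy at B3LYP-D3(BJ)/def2-SVP in the gas phase lowers the barrier, counted from the reactant at its lowest located minimum, by 1.9 kcal/mol. Next in line, going from electronic energy to enthalpy at B3LYP-D3(BJ)/def2-SVP in the gas phase lowers the barrier, counted from the reactant at its lowest located minimum, by 2.2 kcal/mol. With the harmonic treatment, going from electronic energy to free energy (harmonic, 1 atm) at B3LYP-D3(BJ)/def2-SVP in the gas phase moves the barrier, counted from the reactant at its lowest located minimum, by 0.9 kcal/mol, which counts as about the same. Treat the soft vibrations differently, and going from electronic energy to free energy (low modes after Grimme, 1 atm) at B3LYP-D3(BJ)/def2-SVP in the gas phase lowers the barrier, counted from the reactant at its lowest located minimum, by 1.3 kcal/mol. The standard state of a free energy for dissolved species is a fixed concentration of one mole per litre in place of a fixed gas pressure. With that last choice made, you arrive at a 32.1 kcal/mol barrier in free energy (low modes after Grimme, 1 M) above the reactant at its lowest located minimum at ωB97M-V/def2-TZVP//B3LYP-D3(BJ)/def2-SVP in the gas phase.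

And the starting point of the count? Counting from the other available zero, the same saddle point has a 33.3 kcal/mol barrier in electronic energy above the minimum at the reactant end of the path at ωB97M-V/def2-TZVP//B3LYP-D3(BJ)/def2-SVP in the gas phase.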